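Student: When methanol and an aldehyde swap two hydrogens directly, where along the path do the four bonds to hydrogen change, and how high is the climb?

Tutor: Start with what the drawings show. Methanol, `[OH:8][CH3:6]`, has a hydroxyl hydrogen H8 on O8 and, on the neighbouring carbon C6, the hydrogen H6. The aldehyde, `CC(C)[CH:2]=[O:3]`, has an isopropyl group and one hydrogen on its carbonyl carbon C2, which is doubly bonded to O3. The products are `[CH2:6]=[O:8]` and `CC(C)[CH2:2][OH:3]`. To get there, C6-H6 breaks and C2-H6 forms, so H6 goes from carbon to carbon. Likewise O8-H8 breaks and O3-H8 forms, so H8 goes from oxygen to oxygen. C6-O8 rises to a double bond and C2-O3 drops to a single bond. The reacting atoms O8, C6, H6, C2, O3 and H8 form a ring of six atoms at the transition state.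

A forecaster who saw only these structures worked out what to expect. The forecaster reasoned that both hydrogen transfers are coupled within that ring and that no stable intermediate should lie between them, so the path should run in one stage. The forecaster argued that nothing is charged or catalysed, so pulling H6 with its electrons off a neutral carbon should be costly. It reasoned that the isopropyl group should make C2 a poorer taker of H6, and that the step should cost energy overall. The forecaster concluded that the barrier should be high and that the transition state should be late. The forecaster thought that C6-H6 would have to stretch while C2 was still distant, so C6-H6 should change before C2-H6.

Now walk along the computed path. Two conventions are needed for that: energies are given in electronic energy at B3LYP-D3(BJ)/def2-SVP in the gas phase, unless something else is named, and a barrier is counted from the complex of the two partners; and charges are IAO charges and bond orders are Wiberg bond orders in the IAO basis.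

Look at the reactant end of the stretch, at how the two hydrogens stand between their old and new partners: 1% into the stretch of the path in which the bonds change, the electronic energy at B3LYP-D3(BJ)/def2-SVP in the gas phase stands at 10.5 kcal/mol above the complex of the two partners; C2-H6 is 1.93 Å long (bond order 0.05), O3-H8 is 1.64 Å long (0.10), C6-H6 is 1.11 Å long (0.90), O8-H8 is 0.98 Å long (0.77).

The next place to look is the top of the profile, with the same four bonds in view. There, 48% into that stretch the energy stands at 31.7 kcal/mol; C2-H6 is 1.35 Å long (bond order 0.46), O3-H8 is 1.17 Å long (0.46), C6-H6 is 1.35 Å long (0.47), O8-H8 is 1.22 Å long (0.41). As for the position of the saddle point, the transition state comes at 48% of the stretch of the path in which the bonds change. The blind forecast that the transition state would be late does not hold: judged by how far the bond changes have come, the transition state is central.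

How do the two new bonds compare in their timing? In the calculation, along the path O3-H8 and C2-H6 change together. On the two bonds to H6, the blind forecast that C6-H6 would change before C2-H6 along the path stays open: the calculation does not settle it. Regarding the number of stages, the forecast that the path would run in one stage holds: the path has a single stage.

That leaves the height of the climb. The path's own top corresponds to a barrier of 31.7 kcal/mol in electronic energy above the complex of the two partners at B3LYP-D3(BJ)/def2-SVP in the gas phase. A single-point energy on the same geometries yields a barrier of 36.4 kcal/mol in electronic energy above the complex of the two partners at ωB97M-V/def2-TZVP//B3LYP-D3(BJ)/def2-SVP in the gas phase. The blind forecast of 40.0 kcal/mol for the barrier in electronic energy above the complex of the two partners at B3LYP-D3(BJ)/def2-SVP in the gas phase was 8.3 kcal/mol too high.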